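Question: what does the step `N/[CH:2]=[C:9](/[OH:8])[CH:3]=O>>[H]/[O+:8]=[C-:9]/[CH:2](N)[CH:3]=O` change in the three-carbon chain of its reactant, and what does each reacting atom bear in the product? As drawn, C2 carries an amino group and a hydrogen, C9 carries the hydroxyl group of O8, and the neighbouring C3 is the carbon of a formyl group attached to C9, while C2 and C9 are joined by a double bond. A carbon-carbon bond forms, a carbon-carbon bond breaks, a carbon-oxygen single bond becomes a double bond and a carbon-carbon double bond becomes a single bond: this pattern the step shares with the other members of its class, steps that start from one molecule, all from a public data set, all recomputed at one level. Of a structure only the changing bonds, and which of them have an atom in common, decide on membership; 10 non-hydrogen atoms is the largest member's size. The reactant and the product are isomers, and the reacting atoms are C2, C3, C9 and O8. C9-C3 breaks and C3-C2 forms, which places the formyl group on C2 in the product. At the saddle point, C2, C3 and C9 form a three-membered ring, with O8 outside it. C9-C2 drops to a single bond, and C9-O8 rises to a double bond. In the product, C2 bears the amino group, a hydrogen, the formyl group and C9. C9 has just two neighbours, C2 and O8, and carries a negative formal charge. O8 carries a positive formal charge and keeps its hydrogen. The two barriers are taken from the minimum at the reactant end of the path; one level serves throughout, B3LYP-D3(BJ)/def2-SVP in the gas phase, for geometries and harmonic frequencies too; in this class one molecule passes through the saddle point. A barrier with zero-point energy is the electronic barrier plus the change in the energy that vibrations retain at absolute zero. In electronic energy the barrier is 67.1 kcal/mol, with zero-point energy 65.5 kcal/mol: this step's correction comes to -1.6 kcal/mol. Four in five of 65 counted steps of the class show a correction from -2.5 kcal/mol to -1.4 kcal/mol, median -1.9 kcal/mol; this step's correction lies inside that range. An estimate for a further step of the class: its electronic barrier with 1.9 kcal/mol taken off, give or take 0.6 kcal/mol; at least four counted steps in five bear that out. Here: 65.2 kcal/mol with the median correction, 65.5 kcal/mol by the calculation: 0.3 kcal/mol apart, inside the margin.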